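`C[C:3](=[CH2:1])[CH2:7][S@@:6](C)=[N:4]S(=O)(=O)c1ccco1`

The bonds at stake are C1-N4, which has to form, and C7-S6, which has to break, in the step `C[C:3](=[CH2:1])[CH2:7][S@@:6](C)=[N:4]S(=O)(=O)c1ccco1>>C[C:3]([CH2:1][N:4](S(=O)(=O)c1ccco1)[S:6]C)=[CH2:7]`. As drawn, from left to right, this step is a [2,3] rearrangement of an allyl sulfilimine to an N-allyl sulfenamide. In the reactant, S6 carries a methyl group and C7, and a double bond joins it to N4; N4 in turn carries the sulfonyl group with its furan ring. C3 bears a methyl group, is bonded to C7, and is doubly bonded to C1. Read along the chain, the atoms run C1, C3, C7, S6, N4, so the new bond C1-N4 joins the two ends of a chain of five atoms. In the product, N4 is bonded to C1, to S6 and to the sulfonyl group, and S6 holds its methyl group and N4. Within the carbon unit, C3-C7 rises to a double bond and C1-C3 drops to a single bond; outside it, N4-S6 drops to a single bond. The furan ring, the sulfonyl group and the two methyl groups are drawn alike on both sides. The reactant is drawn with a defined configuration at S6; the product has no such centre there. The drawing leaves open where the transition state lies, in what order the two bonds change, and how high the path climbs.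

Throughout, by bond order is meant the Wiberg bond order in the IAO basis. What follows is electronic energy at B3LYP-D3(BJ)/def2-SVP in the gas phase, with each barrier counted from the minimum at the reactant end of the path, wherever nothing else is named. The pair to watch along the path is C1-N4 with C7-S6: the point at 26% of the stretch of the path in which the bonds change has an electronic energy at B3LYP-D3(BJ)/def2-SVP in the gas phase of 7.1 kcal/mol above the minimum at the reactant end of the path, with 2.56 Å for C1-N4 (bond order 0.11), 2.17 Å for C7-S6 (0.59). Where does the transition state lie? The transition state lies at 46% of the stretch of the path in which the bonds change. The climb to it amounts to a 9.2 kcal/mol barrier at B3LYP-D3(BJ)/def2-SVP in the gas phase, in electronic energy, above the minimum at the reactant end of the path, set beside a 21.3 kcal/mol barrier at ωB97M-V/def2-TZVP//B3LYP-D3(BJ)/def2-SVP in the gas phase, in electronic energy, above the minimum at the reactant end of the path. Which of the two bonds has come further at this saddle point? At the transition state, C1-N4 is less advanced than C7-S6. How early or late is this saddle point? Early or late is judged here by the bond orders: on average the two forming and breaking bonds have come 39% of their way at the transition state (early under 40%, late over 60%), which makes it early; the place on the way, in per cent of the stretch, is a second measure. And do C1-N4 and C7-S6 change together or one after the other? Along the path C7-S6 changes before C1-N4. At which place on the path does each of the two reach its midpoint? C7-S6 is half changed at 43% of the stretch of the path in which the bonds change, and C1-N4 is half changed at 67% of that stretch. The path runs in one stage. The next place to look at is again C1-N4 with C7-S6: the point at 74% of the stretch of the path in which the bonds change has an electronic energy at B3LYP-D3(BJ)/def2-SVP in the gas phase of 4.2 kcal/mol above the minimum at the reactant end of the path, with 1.95 Å for C1-N4 (bond order 0.59), 2.68 Å for C7-S6 (0.14). The point at 74% of that stretch is not the path's end: its energy stands 29.0 kcal/mol above the minimum at the product end of the path. The step has a reaction energy of -24.8 kcal/mol at B3LYP-D3(BJ)/def2-SVP in the gas phase, in electronic energy, between the minima at the two ends of the path. Oxidised sulfur needs a larger basis than def2-SVP. B3LYP-D3(BJ)/def2-SVP puts this step's reaction energy too low: on the same geometries ωB97M-V/def2-TZVP gives -14.4 kcal/mol.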